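`CCC[CH2:9][OH:3].N#CC[N:4]=[CH2:1]>>CCC[CH:9]=[O:3].N#CC[NH:4][CH3:1]`

`CCC[CH2:9][OH:3].C1CC1[N:4]=[CH2:1]>>CCC[CH:9]=[O:3].C1CC1[NH:4][CH3:1]`

Taken from left to right as drawn, each of the two reactions is an uncatalysed transfer of two hydrogens from an alcohol to an imine.

The single change between the two reactions is the group on N4: a cyanomethyl group in the cyanomethyl member, a cyclopropyl ring in the cyclopropyl member. The left-hand side of each holds butanol, with H3 on O3 and H9 on C9, and an imine whose C1 carries a double bond to N4. The right-hand side holds butanal and a secondary amine. Two new bonds stand there, H9-C1 and H3-N4: C1 has become a methyl group and N4 carries a hydrogen. Two bonds of the left-hand side are gone, H9-C9 and O3-H3. C9-O3 rises to a double bond, and C1-N4 drops to a single bond. The changed group is bonded directly to N4 on both sides, in the imine and in the amine: it sits on an atom whose bonds change, and next to C1. In the cyanomethyl member the atom on N4 is a methylene carbon, and the cyano group stands one carbon further off. In the cyclopropyl member the atom on N4 is a ring carbon, and the other two ring carbons stand one bond further off. C9 and O3 belong to the other molecule on each side.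

A difference of 1.0 kcal/mol or less is too close to call; above that, the lower reaction energy is the more negative or less positive one; the four reaction energies are electronic energies, computed for the gas phase; either member's reaction energy is a difference between the separate, relaxed molecules of the two sides: right-hand side less left-hand side; structures are not part of the comparison: reactants and products are those optimised at B3LYP-D3(BJ)/def2-SVP for both levels.

For the reaction energy at B3LYP-D3(BJ)/def2-SVP the calculation returns -12.6 kcal/mol for the cyanomethyl member and -9.2 kcal/mol for the cyclopropyl member: the cyanomethyl member is lower in reaction energy by 3.4 kcal/mol.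

Taken at B3LYP-D3(BJ)/def2-TZVP, the reaction energy is -10.7 kcal/mol in the cyanomethyl member's case and -7.9 kcal/mol in the cyclopropyl member's; the difference comes to 2.8 kcal/mol, and the lower value belongs to the cyanomethyl member.

The difference, the cyclopropyl member's reaction energy less the cyanomethyl member's, is what a formal exchange would cost or give: the cyclopropyl member's reaction forwards together with the cyanomethyl member's backwards.

From B3LYP-D3(BJ)/def2-SVP to B3LYP-D3(BJ)/def2-TZVP, +1.9 kcal/mol is the shift of the cyanomethyl member's reaction energy and +1.3 kcal/mol that of the cyclopropyl member's; the difference between the two changes by 0.6 kcal/mol, from +3.4 kcal/mol to +2.8 kcal/mol.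

In this class, where 169 pairs of 157 reactions are counted, one reaction energy shifts by 2.0 kcal/mol and a pair's difference by 0.3 kcal/mol (median sizes); in eight pairs out of ten the difference changes by 0.8 kcal/mol at most; for the 113 pairs that can be ranked at B3LYP-D3(BJ)/def2-SVP, the ranking at B3LYP-D3(BJ)/def2-TZVP is the same in 112, reversed in none and too close to call in 1; this pair was itself counted for the class.

On a further pair from this class, the difference at B3LYP-D3(BJ)/def2-SVP serves as the estimate at B3LYP-D3(BJ)/def2-TZVP, to within 0.8 kcal/mol eight times out of ten; of the 113 ranked pairs the ranking survives in 112; one reaction energy alone shifts by 2.0 kcal/mol in the median, at least double the 0.3 kcal/mol of a difference; what is measured is the change of level, not the error of either level.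

Held against that rule, this pair's difference changes by 0.6 kcal/mol, within the rule's 0.8 kcal/mol; the cyanomethyl member stays the lower member, at B3LYP-D3(BJ)/def2-SVP and at B3LYP-D3(BJ)/def2-TZVP.

How often such an estimate holds was counted on some computed cases of the class; for further cases it may hold less often.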